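Here are the bonds to watch in `CC(=O)/[CH:7]=[N+:8](/C)[O-:2].C/[N:1]=[CH:9]/CC(F)F>>CC(=O)[C@@H:7]1[N:8](C)[O:2][C@H:9](CC(F)F)[N:1]1C`: C7-N1 and O2-C9 have to be made. What has to give way? The double bonds C7-N8 and N1-C9 each drop to a single bond.

The step drawn here, read from left to right, is a 1,3-dipolar cycloaddition of a nitrone to an imine.

Now look at what each atom carries. C7 bears the acetyl group and one hydrogen, N8 bears a methyl group and a formal positive charge, and O2 is the oxygen on N8, with a formal negative charge. In the other molecule, N1 carries a methyl group and C9 carries the difluoroethyl group. On the right-hand side both formal charges are gone, and C7, N8, O2, C9 and N1 are linked in one ring.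

Between the two sides the calculation locates a saddle point at which the reacting atoms form a ring of five atoms, with the endo shape and with the acetyl carbonyl group s-cis to the C7-N8 double bond. That saddle point and the minima on both sides were optimised at B3LYP-D3(BJ)/def2-SVP. Every other level you meet here is a single point on those geometries.

What do you ask of these structures? How high is the barrier, and how far does that number depend on the level you pick? What follows is electronic energy at B3LYP-D3(BJ)/def2-SVP in the gas phase, with each barrier counted from the separated molecules, wherever nothing else is named.

Take the shifts before the barriers. Begin with the level that keeps the basis set of the geometry and brings in another functional. Set against B3LYP-D3(BJ)/def2-SVP, PBE0-D3(BJ)/def2-SVP//B3LYP-D3(BJ)/def2-SVP lowers the barrier, counted from the separated molecules, by 1.6 kcal/mol; both barriers are in electronic energy in the gas phase. What about the level with another functional and another basis set? Set against B3LYP-D3(BJ)/def2-SVP, ωB97X-D/6-311+G(d,p)//B3LYP-D3(BJ)/def2-SVP raises the barrier, counted from the separated molecules, by 4.3 kcal/mol; both barriers are in electronic energy in the gas phase.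

And the barriers themselves? One set of structures, the saddle point and the minima on both sides as optimised at B3LYP-D3(BJ)/def2-SVP, gives a barrier in electronic energy above the separated molecules in the gas phase of 10.5 kcal/mol at B3LYP-D3(BJ)/def2-SVP, 8.9 kcal/mol at PBE0-D3(BJ)/def2-SVP and 14.8 kcal/mol at ωB97X-D/6-311+G(d,p).

Now for the two ends of the path: where does the right-hand side stand against the left? The geometry's own level puts the step at a reaction energy of -19.5 kcal/mol between the separate, relaxed molecules of the two sides, in electronic energy at B3LYP-D3(BJ)/def2-SVP in the gas phase. Taking the levels in that same order, next comes a reaction energy of -26.6 kcal/mol between the separate, relaxed molecules of the two sides, in electronic energy at PBE0-D3(BJ)/def2-SVP//B3LYP-D3(BJ)/def2-SVP in the gas phase. The third level returns a reaction energy of -20.6 kcal/mol between the separate, relaxed molecules of the two sides, in electronic energy at ωB97X-D/6-311+G(d,p)//B3LYP-D3(BJ)/def2-SVP in the gas phase.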